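`CC(C)C[C:9]([C:2](C)=[O:5])=[C:1]=[O:6].C[C:8]#[CH:3]`

Two bonds have to be made, O5-C8 and C1-C3, and none is broken outright: `CC(C)C[C:9]([C:2](C)=[O:5])=[C:1]=[O:6].C[C:8]#[CH:3]>>CC(C)C[c:9]1[c:2](C)[o:5][c:8](C)[cH:3][c:1]1=[O:6]`. The step drawn here, read from left to right, is a [4+2] cycloaddition of an alpha-oxoketene with an alkyne to a 4H-pyran-4-one.

The ketene partner is `C[C:2](=[O:5])[C:9](=[C:1]=[O:6])CC(C)C`. Its hub is C9, which carries an isobutyl group, is joined by a single bond to the acetyl carbon C2, and is joined by a double bond to the ketene carbon C1. C1 has its other double bond to O6, so C9, C1 and O6 make up the cumulated ketene unit. C2 bears a methyl group and a double bond to O5. Read along the chain, O5, C2, C9 and C1 are the four atoms this molecule brings into the new ring. The other partner is propyne, `[CH:3]#[C:8]C`, with the triple bond C8-C3: C8 bears the methyl group, C3 the terminal hydrogen. Those two carbons bring the ring count to six.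

The pairing comes straight from the drawing: the oxygen end of the chain, O5, goes to the methyl-bearing C8, and the ketene carbon C1 goes to the hydrogen-bearing C3. Inside the chain the bonds shift. O5-C2 drops to a single bond. C2-C9 rises to a double bond. C9-C1 drops to a single bond. C8-C3 drops from a triple to a double bond.

The product, `C[c:8]1[cH:3][c:1](=[O:6])[c:9](CC(C)C)[c:2](C)[o:5]1`, has a six-membered ring with O5 as the ring oxygen between C2 and C8, and C1 as a ring carbonyl carbon holding O6 and bound to C3 and C9.

Both barriers are electronic energies in the gas phase, counted from the separated molecules, on geometries from B3LYP-D3(BJ)/def2-SVP. The barrier of this step: 15.9 kcal/mol at B3LYP-D3(BJ)/def2-SVP; 22.1 kcal/mol at ωB97M-V/def2-TZVP; the move, +6.2 kcal/mol. For that change the class's median is +7.3 kcal/mol over 47 steps computed alike; eight of ten lie between +6.1 kcal/mol and +8.3 kcal/mol; this step lies inside that span. A next step of this class computed alike: its barrier at B3LYP-D3(BJ)/def2-SVP plus the class's median, give or take 1.2 kcal/mol, is what to expect at ωB97M-V/def2-TZVP: it held in eight of ten or more of these steps. For this step too the sum came within the allowance: 23.2 kcal/mol, 1.1 kcal/mol from its barrier at ωB97M-V/def2-TZVP.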